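How far along its path does the saddle point lie when this lactone gives up carbon dioxide, and how does that compare with other steps of its kind?

Let us begin at the reactant end of the path, before any bond has started to change, and take the whole step as drawn: `C[C@:3]1(C2OCCO2)[CH2:8][C:5](=O)[O:6]1>>C[C:3](C1OCCO1)=[CH2:8].O=[C:5]=[O:6]`. On the left stands one molecule, `C[C@:3]1(C2OCCO2)[CH2:8][C:5](=O)[O:6]1`. On the right stand two, the alkene `C[C:3](C1OCCO1)=[CH2:8]` and carbon dioxide `O=[C:5]=[O:6]`. As drawn, from left to right, this step is a loss of carbon dioxide from a beta-lactone ([2+2] cycloreversion to an alkene).

Look at the reactant. It holds a four-membered ring, and that ring is the lactone. Walk round it atom by atom: C3 is joined to C8, C8 to the carbonyl carbon C5, C5 to the ring oxygen O6, and O6 to C3. The four labelled atoms are exactly the atoms of that ring.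

Now take what each of them bears. C3 has no hydrogen. Besides its ring bonds to C8 and O6, it holds a methyl group and a dioxolane ring, attached through the ring carbon that stands between the two oxygens of the dioxolane. The dioxolane is a second ring, of five atoms: two oxygens and three carbons. C3 is also drawn as a stereocentre. C8 is a methylene group, with two hydrogens and its two ring bonds. C5 carries a carbonyl oxygen outside the ring and bears no hydrogen. With O6, that makes up the ester group of the lactone.

What must change can be read off the two sides of the reaction. Two bonds break: C8-C5 and C3-O6. They are opposite sides of the lactone ring. C8-C3 rises to a double bond, and O6-C5 rises to a double bond. The ring therefore comes apart into two fragments. One holds C3 and C8, and it keeps the methyl group and the dioxolane ring on C3. This is the alkene, with C8 as its terminal methylene group, and the stereocentre is gone. The other fragment holds C5, O6 and the carbonyl oxygen, and this is carbon dioxide.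

A bond's progress is the share made of its change in Wiberg bond order from end to end of the path; the energies, electronic, in the gas phase, at B3LYP-D3(BJ)/def2-SVP, count from the minimum at the reactant end of the path. 34.8 kcal/mol is the barrier, -9.3 kcal/mol the reaction energy. The saddle point has C8-C5 at 1.76 Å (bond order 0.58) and C3-O6 at 2.21 Å (bond order 0.15). The 142 steps of its class, computed alike, have a median of 59% for how far the two breaking bonds have come at the saddle point, and eight of ten lie between 57% and 60%; here it is 61% on the mean: this step lies at the upper edge of that span. Up to a reaction energy of -14.7 kcal/mol, their median, these steps make up the more downhill half, with saddle points at a median of 59%; the other half at 59%: in this class the two halves do not part clearly; this step is of the less downhill half. Over 87 classes computed alike the classes' saddle points lie at a median of 27% in the most downhill third of the classes, by their median reaction energies (-107.9 kcal/mol to -31.5 kcal/mol), of 39% in the middle third and of 51% in the third at the uphill end (-9.5 kcal/mol to +39.7 kcal/mol); this step's class, at -14.7 kcal/mol, stands in the middle third; for related steps textbooks know this direction, the more downhill the earlier the saddle point, as the Hammond postulate. In 0 of every 100 steps of this step's class the bond that stands in C8-C5's place is further along at the saddle point than the one in C3-O6's, in 98 the other way round; in 2 the two are level or no call can be made; in this step C3-O6 is the further along.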